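`C[c:7]1[c:5](N)o[cH:1][c:6]1O`

The bond that has to be made is C5-C1, which forms across the ring of `C[c:7]1[c:5](N)o[cH:1][c:6]1O`. C5 is the ring carbon that carries the amino group, and C1 is the ring carbon that carries a hydrogen; both are joined to the ring oxygen. Once the two carbons are bonded to each other, they make up a three-membered ring with that oxygen, and a four-membered carbon ring with C6 and C7. The product is the bicycle `C[C:7]1=[C:6](O)[C@H:1]2O[C@:5]21N`. The other changes are changes of bond order along the carbon chain. C5-C7 drops to a single bond, C6-C7 rises to a double bond between the carbon with the methyl group and the carbon with the hydroxyl group, and C6-C1 drops to a single bond.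

The saddle point and the minima on both sides of it were optimised at B3LYP-D3(BJ)/def2-SVP. The other two levels considered here enter as single points on those structures. Two questions are then open. How high is the barrier for closing C5-C1 at each of the three levels? By how much does the number differ between the level of the optimisation and each of the others?

A convention comes before any energy: unless something else is named, an energy here is an electronic energy at B3LYP-D3(BJ)/def2-SVP in the gas phase, and a barrier is counted from the minimum at the reactant end of the path. For the ring closure itself, the barrier in electronic energy above the minimum at the reactant end of the path in the gas phase, always with the saddle point and the minima on both sides as optimised at B3LYP-D3(BJ)/def2-SVP, comes to 77.7 kcal/mol at B3LYP-D3(BJ)/def2-SVP, 75.7 kcal/mol at M06-2X/def2-TZVP and 75.0 kcal/mol at ωB97M-V/def2-TZVP.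

The reaction energies are taken in the same order of levels. At the level of the optimisation the calculation finds a reaction energy in electronic energy between the minima at the two ends of the path at B3LYP-D3(BJ)/def2-SVP in the gas phase that comes to 63.7 kcal/mol. The next entry is a reaction energy in electronic energy between the minima at the two ends of the path at M06-2X/def2-TZVP//B3LYP-D3(BJ)/def2-SVP in the gas phase that comes to 59.1 kcal/mol. The third is a reaction energy in electronic energy between the minima at the two ends of the path at ωB97M-V/def2-TZVP//B3LYP-D3(BJ)/def2-SVP in the gas phase that comes to 57.9 kcal/mol.

What remains is the difference of each single-point barrier from the barrier at the level of the optimisation. What is shown covers these three levels and this one saddle point. As computed, in electronic energy in the gas phase, the change from B3LYP-D3(BJ)/def2-SVP to M06-2X/def2-TZVP//B3LYP-D3(BJ)/def2-SVP lowers the barrier, counted from the minimum at the reactant end of the path, by 1.9 kcal/mol. For the remaining level, in electronic energy in the gas phase, the change from B3LYP-D3(BJ)/def2-SVP to ωB97M-V/def2-TZVP//B3LYP-D3(BJ)/def2-SVP lowers the barrier, counted from the minimum at the reactant end of the path, by 2.7 kcal/mol.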